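Faced with `CC(C)[N:4]=[N+:6]=[N-:1].c1coc([C:9]#[CH:3])c1>>CC(C)[n:4]1[n:6][n:1][c:9](-c2ccco2)[cH:3]1` on our board, the forecaster thought that neither molecule was strongly polarized. As drawn, from left to right, this step is a 1,3-dipolar cycloaddition of an azide to an alkyne. Let us name the players. Partner A is `CC(C)[N:4]=[N+:6]=[N-:1]`, which bears N1, N4 and N6, and partner B is `[CH:3]#[C:9]c1ccco1`, which bears C3 and C9. N4 carries the isopropyl group, N6 sits in the middle of the azide chain, and N1 is its terminal nitrogen. C3 is the terminal alkyne carbon with its hydrogen, and C9 carries the furan ring. Two bonds form, N4-C3 and N1-C9, and they close a ring of five atoms.

Now let us follow the forecast along the board. The forecaster reasoned that partner A would have to bend considerably to reach that ring. The furan ring should conjugate weakly with the alkyne and should offer little electronic help. The forecaster inferred a figure for the barrier from these two thoughts. For the lengths the forecaster argued that distortion should decide the matter. N4-C3 at the terminal carbon C3 should be the shorter forming bond at the transition state, and N1-C9 at the furyl-bearing carbon C9 should be the longer one. Both distances should stay long. The forecaster argued that forming the triazole from a linear azide and an alkyne should be strongly exothermic. It concluded that the transition state should lie early, with long partial bonds and a still largely linear azide.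

Now we turn to the calculation and take the questions one at a time. We start with the shape of the path. The path has a single stage. Then we go to the saddle point itself and look at the two new bonds. The optimised structure has N4-C3 measuring 2.13 Å at the transition state. The forecast of 2.18 Å for N4-C3 was 0.05 Å too long, which counts as a hit. For the other new bond we find N1-C9 measuring 2.29 Å. The forecast of 2.30 Å for N1-C9 was 0.01 Å too long, which counts as a hit. N4-C3 at the transition state, 2.13 Å, is shorter than N1-C9, 2.29 Å. Let us walk on to the end of the path, where the ring stands closed. There the calculation has N4-C3 measuring 1.36 Å at the product end of the path and N1-C9 measuring 1.37 Å.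

We need one more convention before we speak of the bonds in numbers of another kind. By bond order is meant the Wiberg bond order in the IAO basis, by charge the IAO charge, at B3LYP-D3(BJ)/def2-SVP. How far have the new bonds come at the saddle point? We find an N4-C3 bond order of 0.30 at the transition state and an N1-C9 bond order of 0.26. The azide chain carries an N4-N6 bond order of 1.46 and an N6-N1 bond order of 2.15. The alkyne unit carries a C3-C9 bond order of 2.45. Let us put the new bonds on a scale. N4-C3 stands at 23% of its change in bond order, and N1-C9 stands at 19% of its change in bond order. At the transition state, N4-C3 and N1-C9 are about equally far along. The two forming bonds have made 21% of their change in bond order on average at the transition state. The blind forecast that the transition state would be early holds: this is an early transition state.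

Does charge pass between the molecules at this point? Partner A has given up 0.05 e of charge at the transition state, and partner B has taken up 0.05 e of charge at the transition state. Which pairing of frontier orbitals stands closer in energy? The gap from the HOMO of partner A to the LUMO of partner B at B3LYP-D3(BJ)/def2-SVP, 6.0 eV, is larger than the gap from the HOMO of partner B to the LUMO of partner A at B3LYP-D3(BJ)/def2-SVP, 5.5 eV.

Now we need energies, and with them a convention. Here the level is ωB97M-V/def2-TZVP//B3LYP-D3(BJ)/def2-SVP in the gas phase, energies are told in electronic energy and a barrier is measured from the separated molecules, save where something else is named. What does the step as a whole come to? Here we write down a -76.9 kcal/mol reaction energy between the separate, relaxed molecules of the two sides, in electronic energy at ωB97M-V/def2-TZVP//B3LYP-D3(BJ)/def2-SVP in the gas phase. Then we take the climb apart into the cost of bending each molecule and the interaction between the two bent molecules. The 16.3 kcal/mol of electronic energy to distort partner A, the 8.8 kcal/mol of electronic energy to distort partner B and the electronic interaction energy of -12.7 kcal/mol between them add up to the barrier of 12.4 kcal/mol in electronic energy above the separated molecules at B3LYP-D3(BJ)/def2-SVP in the gas phase. The electronic distortion energy of partner A at B3LYP-D3(BJ)/def2-SVP in the gas phase, 16.3 kcal/mol, is larger than that of partner B, 8.8 kcal/mol. Last we hold the structures fixed and change the method on the board. Level after level on the same structures (the saddle point and the minima on both sides, from B3LYP-D3(BJ)/def2-SVP), the barrier in electronic energy above the separated molecules in the gas phase reads 12.4 kcal/mol at B3LYP-D3(BJ)/def2-SVP, 17.6 kcal/mol at B3LYP/6-31G(d), 11.6 kcal/mol at B3LYP-D3(BJ)/6-31G(d), 20.3 kcal/mol at M06-2X/def2-TZVP and 18.0 kcal/mol at ωB97M-V/def2-TZVP. The blind forecast of 25.0 kcal/mol for the barrier in electronic energy above the separated molecules at ωB97M-V/def2-TZVP//B3LYP-D3(BJ)/def2-SVP in the gas phase was 7.0 kcal/mol too high.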